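The azide `Fc1ccc([N:2]=[N+:4]=[N-:5])cc1` bears a para-fluorophenyl ring on N2, the nitrogen at one end of the chain N2, N4, N5, and N5 at the other end carries no substituent. The alkene `C/[CH:8]=[CH:7]/C=O` has a methyl group on C8 and a formyl group on C7, each of these carbons also bearing one hydrogen, and the methyl and formyl groups stand trans across the double bond as drawn. The product is `C[C@@H:8]1[N:2](c2ccc(F)cc2)[N:4]=[N:5][C@H:7]1C=O`. As drawn, from left to right, this step is a 1,3-dipolar cycloaddition of an azide to an alkene.

Two bonds form and none breaks. N2-C8 forms between the aryl-bearing nitrogen and the methyl-bearing carbon, and N5-C7 forms between the unsubstituted terminal nitrogen and the formyl-bearing carbon. The new connections give a five-membered ring of three nitrogens in a row and two carbons. C8-C7 drops to a single bond. N2-N4 drops to a single bond as well, and in the product a double bond joins N4 and N5. N2 has three neighbours in the product: the aryl carbon, N4 and C8. N5 has two, N4 and C7. The azide is drawn with a formal positive charge on N4 and a formal negative charge on N5, whereas the product is drawn with no formal charge on any atom. C7 and C8 are both stereocentres in the product, and the drawing specifies the configuration of each.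

One set of geometries, optimised at B3LYP-D3(BJ)/def2-SVP, serves both levels; the comparison is of electronic energies in the gas phase; a reaction energy is the difference between the separate, relaxed molecules of the two sides. This step's reaction energy is -23.2 kcal/mol at B3LYP-D3(BJ)/def2-SVP and -26.3 kcal/mol at ωB97M-V/def2-TZVP: a shift of -3.1 kcal/mol. For this class (636 counted steps), shifts run from -3.9 kcal/mol to -1.6 kcal/mol in eight cases of ten, with a median of -2.8 kcal/mol; this step is among those counted and lies inside that span. With a further step of this class in hand, take 2.8 kcal/mol off the value at B3LYP-D3(BJ)/def2-SVP, and the result estimates its reaction energy at ωB97M-V/def2-TZVP, with a margin of 1.2 kcal/mol (how far the span above reaches from its median); the margin tells how well the one level can stand in for the other in this class, not how accurate either is. Applied to this step, the rule turns -23.2 kcal/mol into -26.0 kcal/mol (less 2.8 kcal/mol); the value computed at ωB97M-V/def2-TZVP is -26.3 kcal/mol; 0.3 kcal/mol apart, inside the margin.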